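`CCC[C-:3]([C:7](C)=[CH2:8])[N+:9](C)=[CH2:6]>>CCC[C:3]1=[C:7](C)[CH2:8][CH2:6][N:9]1C`

`C[C:7](=[CH2:8])[C-:3](c1cccc([N+](=O)[O-])c1)[N+:9](C)=[CH2:6]>>C[C:7]1=[C:3](c2cccc([N+](=O)[O-])c2)[N:9](C)[CH2:6][CH2:8]1`

Each of the two reactions drawn here, read from left to right, is a 1,5-electrocyclisation of a C-vinyl azomethine ylide.

Same in both the propyl member and the 3-nitrophenyl member: the reacting chain, which runs C8, C7, C3, N9, C6. C3 carries the formal negative charge and N9 the formal positive one. N9 also holds a methyl group and is doubly bonded to C6, a methylene end. C7 also holds a methyl group and is doubly bonded to C8, the other methylene end.

Bond changes, once for both: C6-C8 forms, joining the two methylene ends. N9-C6 drops to a single bond. C7-C8 drops to a single bond. C3-C7 rises to a double bond. As drawn, no bond breaks outright.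

Each product is neutral and has a five-membered ring with one nitrogen and one carbon-carbon double bond. Going round that ring: N9, C3, C7, C8, C6. The methyl groups stay on N9 and C7.

The one change is the group on C3. In the propyl member it is a straight three-carbon chain, bound through its end carbon. In the 3-nitrophenyl member it is a benzene ring bound through one ring carbon, with a nitro group meta to that bond. C3 is neither end of the new bond C6-C8, but it is an end of C3-C7, and it stands next to C7 and N9, the atoms that carry C8 and C6. In the products the group is still on C3, now a ring carbon of the double bond, bonded to N9.

Each structure is the one optimised in the gas phase, with the solvent model added by a single-point calculation; the zero of both barriers is the reactant at its lowest located minimum; a gap is called only where it is larger than 1.0 kcal/mol; the numbers compared are electronic energies at B3LYP-D3(BJ)/def2-SVP.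

For the propyl member the barrier in the gas phase is 8.8 kcal/mol, for the 3-nitrophenyl member it is 11.7 kcal/mol; the gap is 2.9 kcal/mol, and the lower barrier is the propyl member's.

In a conductor-like polarizable continuum model of acetonitrile, the propyl member has a barrier of 7.8 kcal/mol and the 3-nitrophenyl member one of 11.6 kcal/mol; the propyl member's is the lower by 3.8 kcal/mol.

Between the gas phase and the conductor-like model of acetonitrile the two barriers move by -1.0 kcal/mol (the propyl member) and -0.1 kcal/mol (the 3-nitrophenyl member); taken as the 3-nitrophenyl member's barrier less the propyl member's, the gap is +2.9 kcal/mol in the gas phase and +3.8 kcal/mol in the conductor-like model of acetonitrile, a move of 0.9 kcal/mol.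

With 154 pairs of 112 reactions of this class counted, the sizes of the moves have these medians: 0.3 kcal/mol for a barrier, 0.3 kcal/mol for a gap; for eight of ten gaps the move is 0.8 kcal/mol or less; where the gap is called in the gas phase, in 79 pairs, the order holds in the conductor-like model of acetonitrile in 61, turns in none and is too close to call in 18; the class's count takes in this pair too.

Where a further pair of the class comes in, the gap in the conductor-like model of acetonitrile is estimated as the gap in the gas phase, plus or minus 0.8 kcal/mol in eight cases of ten; a barrier's own median move, 0.3 kcal/mol, does not exceed a gap's 0.3 kcal/mol; none of these numbers says how accurate the continuum model is.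

This pair's gap moves by 0.9 kcal/mol, beyond the allowance of 0.8 kcal/mol; the propyl member has the lower barrier in the gas phase and in the conductor-like model of acetonitrile alike: the order holds.

How often such an estimate holds was counted on some computed cases of the class; for further cases it may hold less often.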